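Question: for the step `C[C@@H:2]1[C:9](=O)[CH2:8][NH:7]1>>C[C:2](=[CH:9][O-])[NH:7][CH2+:8]`, what would a reader of the bare structures forecast for the transition state and the barrier, and what does the calculation give?

The forecaster thought at once of a four-membered ring that comes apart while a hydrogen moves. The reactant `C[C@H:2]1[NH:7][CH2:8][C:9]1=O` holds a ring of four atoms: C2, which carries the methyl group and H2; the carbonyl carbon C9; the methylene carbon C8; and the nitrogen N7. In the product `[CH2+:8][NH:7][C:2](C)=[CH:9][O-]` the ring is gone. The C2-H2 bond breaks, the C9-H2 bond forms, and the C8-C9 bond breaks. As drawn, the product carries a negative formal charge on oxygen and a positive formal charge on C8, which remains bonded to N7. C2 and C9 are joined by a double bond in the product, and the double bond from C9 to oxygen has dropped to a single bond.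

The forecaster reasoned that a product with separated charges and nothing around it to steady them would lie high above the reactant. It reasoned that the transition state should then look like that product, and it expected the saddle point to be late. The forecaster pictured C8-C9 as largely broken at that point and guessed a correspondingly stretched distance. The migrating hydrogen was expected to be well on its way to C9, so the C9-H2 distance should be somewhat longer than an ordinary bond of carbon to hydrogen yet within bonding range. The forecaster expected that the barrier would be high, and it thought that the main cost would be the separation of charge and the rearrangement of three bonds in one motion.

Now the calculation, beginning with geometry. The reacting atoms form a ring of five atoms at the saddle point, and the calculation gives 1.25 Å for C9-H2 and 1.62 Å for C8-C9 and 1.70 Å for C2-H2 at the transition state. For reference, the starting structure has a C8-C9 distance of 1.53 Å at the reactant end of the path and a C2-H2 distance of 1.11 Å. The hydrogen ends with a C9-H2 distance of 1.12 Å at the product end of the path.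

How far has each bond changed? Here the bond orders are of Wiberg's kind, in the IAO basis and the charges are IAO charges, at B3LYP-D3(BJ)/def2-SVP. By this count C2-H2 stands at 76% of its change in bond order at the transition state, and C9-H2 stands at 66% of its change in bond order. For the ring bond, C8-C9 stands at 12% of its change in bond order. The calculation finds that the bond order of C2-H2 at the transition state, 0.23, is smaller than that of C8-C9, 0.84. Over all of them, the three forming and breaking bonds have made 51% of their change in bond order on average at the transition state.

What moves at the top of the barrier? The calculation gives a single imaginary frequency of 539i cm-1. Within that mode C2-H2 makes up 80% of the stretching of the three forming and breaking bonds in the imaginary mode, while C8-C9 makes up 1% of the stretching of the three forming and breaking bonds in the imaginary mode.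

What is the sequence along the whole path? According to the calculation, along the path C2-H2 and C9-H2 change together. As for the ring bond, along the path C8-C9 lags behind C2-H2. On the form of the path, the path runs in two stages through a single transition state, with no minimum between them.

The charges can be asked about next. C2 gives up the hydrogen: the calculation assigns C2 with a charge of -0.05 e at the reactant end of the path and then C2 with a charge of 0.14 e at the transition state. C9 receives it: the calculation assigns C9 with a charge of 0.39 e at the reactant end of the path and then C9 with a charge of 0.22 e at the transition state. For the methylene carbon the calculation finds C8 with a charge of -0.20 e.

The energies come last. For these, the level is M06-2X/def2-TZVP//B3LYP-D3(BJ)/def2-SVP in the gas phase and the energies are given in electronic energy, unless something else is named; a barrier is counted from the minimum at the reactant end of the path. The calculation gives a 49.7 kcal/mol barrier in electronic energy above the minimum at the reactant end of the path at M06-2X/def2-TZVP//B3LYP-D3(BJ)/def2-SVP in the gas phase. For the whole step it gives a reaction energy of 19.1 kcal/mol in electronic energy between the minima at the two ends of the path at M06-2X/def2-TZVP//B3LYP-D3(BJ)/def2-SVP in the gas phase.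

The verdicts, guess by guess. On the place of the saddle point: the blind forecast that the transition state would be late does not hold: the transition state is central. On the bond to the migrating hydrogen: the blind forecast of 1.35 Å for C9-H2 at the transition state came out 0.10 Å too long, which counts as a hit. On the ring bond: the forecast of 2.05 Å for C8-C9 came out 0.43 Å too long. On the height of the climb: the blind forecast of 52.0 kcal/mol for the barrier in electronic energy above the minimum at the reactant end of the path at M06-2X/def2-TZVP//B3LYP-D3(BJ)/def2-SVP in the gas phase came out 2.3 kcal/mol too high.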